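A: The forecaster saw the two drawn structures, the list of bonds that change, and the level and medium. It saw no number of the calculation. The reactant is `C/[CH:8]=[C:5](O)\[N:9]=[C:1](\N)[CH2:6]O` and the product is `C[CH:8](/[C:5](O)=[N:9]\[C-:1]=[NH2+])[CH2:6]O`.

B: What can anyone read off those drawings?

A: C6 is the hydroxymethyl carbon. In the reactant it is bonded to C1, which also bears the amino group. In the product it is bonded to C8, the carbon that bears the methyl group. So C6-C1 breaks and C6-C8 forms. The atoms C1, N9, C5 and C8 stand in a chain, and with C6 they make a ring of five atoms at the transition state. In the product C1 is drawn with a negative formal charge next to a positively charged nitrogen.

B: How did the forecaster reason toward the look of the saddle point?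

A: The forecaster judged that the product, with its two-coordinate C1, would be much less stable than the reactant. It reasoned that the step should therefore cost energy, and that the transition state should look like the product.

B: And toward the barrier and the two lengths?

A: The forecaster argued that a saturated carbon has no pi system to help it bridge two centres, so it expected C6 to be held by two long partial bonds. It thought that vacating C1 would be costly, and it expected a high barrier on that ground. The forecaster pictured C6-C1 as largely broken, and it expected C6-C8 to be only partly made.

B: Then the geometry. What does the saddle point look like?

A: The calculation gives C6-C8 at 2.11 Å and C6-C1 at 2.17 Å at the transition state.

B: Bond orders need a definition.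

A: Here by bond order is meant the Wiberg bond order in the IAO basis, by charge the IAO charge, at B3LYP-D3(BJ)/def2-SVP on the data set's geometries. The calculation gives C6-C8 with a bond order of 0.48 at the transition state and C6-C1 with a bond order of 0.40. On how far each has come: C6-C8 stands at 48% of its change in bond order, and C6-C1 stands at 58% of its change in bond order. For the pair, the two forming and breaking bonds have made 53% of their change in bond order on average.

B: And the chain between C1 and C8?

A: The calculation gives C5-C8 with a bond order of 1.27 and C5-N9 with a bond order of 1.39.

B: Now the energies. Under which convention?

A: For what comes next, the level is B3LYP-D3/TZVP in the gas phase and the energies are given in electronic energy, unless something else is named; a barrier is counted from the reactant as the data set optimised it on its own. The energies are the RGD1 data set's own, at B3LYP-D3/TZVP; the set assigned the saddle point to this reaction with a trained classifier and reports no path followed from it at a DFT level; bond orders and charges are ours, at B3LYP-D3(BJ)/def2-SVP on the data set's geometries. The calculation gives a barrier of 76.3 kcal/mol in electronic energy at B3LYP-D3/TZVP in the gas phase (above the reactant as the data set optimised it on its own).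

B: How do the two sides compare?

A: The calculation gives a reaction energy of 20.6 kcal/mol in electronic energy at B3LYP-D3/TZVP in the gas phase (between the molecules of the two sides, each as the data set optimised it on its own). For the way back it gives a reverse barrier of 55.7 kcal/mol in electronic energy at B3LYP-D3/TZVP in the gas phase (above the product as the data set optimised it on its own).

B: Take the guesses one by one. The forming bond?

A: On that length, the blind forecast of 2.15 Å for C6-C8 at the transition state came out 0.04 Å too long, which counts as a hit.

B: The breaking bond?

A: There, the forecast of 2.25 Å for C6-C1 came out 0.08 Å too long, which counts as a hit.

B: The position of the saddle point?

A: On that point, the blind forecast that the transition state would be late does not hold: this is a central transition state.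

B: And the height?

A: On the height, the blind forecast of 60.0 kcal/mol for the barrier in electronic energy at B3LYP-D3/TZVP in the gas phase (above the reactant as the data set optimised it on its own) came out 16.3 kcal/mol too low.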